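Draw the two partners side by side and start with what hangs on the reacting atoms. In `O=S(=O)(c1ccccc1)[CH:3]=[N+:8]=[N-:4]` the diazo carbon C3 carries a phenylsulfonyl group and one hydrogen, and it is joined to N8, which in turn is joined to the end nitrogen N4. In `FC(F)[C:5]#[CH:7]` the triple bond runs between C5 and C7: C5 carries a difluoromethyl group and C7 carries one hydrogen. That leaves a substituted carbon on each partner, a bare nitrogen at the far end of the diazo partner and a carbon with one hydrogen at the far end of the alkyne.

The three atoms of the diazo unit and the two alkyne carbons close to a ring of five, and the alkyne can go on in two orientations. In the substituted carbon at nitrogen path, `O=S(=O)(c1ccccc1)[CH:3]=[N+:8]=[N-:4].FC(F)[C:5]#[CH:7]>>O=S(=O)(c1ccccc1)[C@H:3]1[N:8]=[N:4][C:5](C(F)F)=[CH:7]1`, C3-C7 forms and N4-C5 forms. The carbon with the difluoromethyl group ends up bonded to N4, and C7 becomes the neighbour of C3. In the substituted carbon at carbon path, `O=S(=O)(c1ccccc1)[CH:3]=[N+:8]=[N-:4].FC(F)[C:5]#[CH:7]>>O=S(=O)(c1ccccc1)[C@@H:3]1[N:8]=[N:4][CH:7]=[C:5]1C(F)F`, the pairing is swapped: C3-C5 forms and N4-C7 forms, and the two substituted carbons become neighbours in the ring. In both products C3 is a saturated ring carbon still holding its sulfonyl group and hydrogen, and C3-N8 drops to a single bond. Each product is drawn with a double bond between N8 and N4 and a double bond between C5 and C7.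

The forecaster reasoned that C3 would be the nucleophilic end of the diazo partner and N4 the electrophilic end. It reasoned that the difluoromethyl group would polarise the triple bond and make C7 the better site for attack by C3. It argued that C5 would be the better match for N4. The forecaster expected that the phenylsulfonyl group on C3 and the difluoromethyl group on C5 would crowd in on each other on the substituted carbon at carbon path. The forecaster expected that the substituted carbon at nitrogen path would have the lower barrier.

What follows is electronic energy at ωB97M-V/def2-TZVP on geometries from B3LYP-D3(BJ)/def2-SVP in the gas phase wherever nothing else is named, with each barrier counted from the separated molecules. On the two barriers, the blind forecast that the substituted carbon at nitrogen path would have the lower barrier does not hold: the barrier in electronic energy above the separated molecules at ωB97M-V/def2-TZVP//B3LYP-D3(BJ)/def2-SVP in the gas phase on the substituted carbon at carbon path, 14.5 kcal/mol, and that on the substituted carbon at nitrogen path, 14.3 kcal/mol, are about the same. The barrier in electronic energy above the separated molecules at ωB97M-V/def2-TZVP//B3LYP-D3(BJ)/def2-SVP in the gas phase of the substituted carbon at nitrogen path and that of the substituted carbon at carbon path lie 0.2 kcal/mol apart, which counts as about the same. The substituted carbon at nitrogen path and the substituted carbon at carbon path lie too close to name a winner.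

With the energies in hand, go back to the structures and ask what each path has done at its saddle point. There the reacting atoms C3, N8, N4, C5 and C7 form a ring of five atoms on both paths. The bond orders are of Wiberg's kind, in the IAO basis and the charges are IAO charges, at B3LYP-D3(BJ)/def2-SVP.

Start with the substituted carbon at nitrogen path. C3-C7 has made 30% of its change in bond order at the transition state of the substituted carbon at nitrogen path, and N4-C5 has made 20% of its change in bond order. Then comes the substituted carbon at carbon path, with its own pair of new bonds. C3-C5 has made 28% of its change in bond order at the transition state of the substituted carbon at carbon path, and N4-C7 has made 23% of its change in bond order. The transition state is early in both paths.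

Charges come next, beginning with the two ends of the diazo unit. The two paths are about the same in the charge on C3 and the charge on N4, all at the transition state. The two alkyne carbons carry -0.11 e on C5 at the transition state of the substituted carbon at nitrogen path and -0.19 e on C7. The same two atoms carry -0.09 e on C5 at the transition state of the substituted carbon at carbon path and -0.21 e on C7.

Past the saddle point, each path comes to its own ring. The reaction energy in electronic energy between the separate, relaxed molecules of the two sides at ωB97M-V/def2-TZVP//B3LYP-D3(BJ)/def2-SVP in the gas phase on the substituted carbon at carbon path, -58.9 kcal/mol, and that on the substituted carbon at nitrogen path, -58.6 kcal/mol, are about the same. One last pair of barriers remains to read. The barrier in electronic energy above the separated molecules at B3LYP-D3(BJ)/def2-SVP in the gas phase on the substituted carbon at carbon path, 8.0 kcal/mol, and that on the substituted carbon at nitrogen path, 7.9 kcal/mol, are about the same.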